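In `C[C:5](=O)[OH:1].C=[CH:6]C>>C=[C:6](C)[C:5](C)=O.[OH2:1]`, C5, the carboxyl carbon of acetic acid, bears a methyl group, a carbonyl oxygen and the hydroxyl oxygen O1, while C6, the central alkene carbon of propene, bears a methyl group, a double bond to a terminal methylene carbon, and the hydrogen H6. The steps classed with this one are steps that start from two molecules, taken from a public data set and computed anew; they share one pattern of bonds with it: a carbon-carbon bond forms, a hydrogen-oxygen bond forms, a carbon-hydrogen bond breaks and a carbon-oxygen bond breaks. Of a structure only the changing bonds, and which of them have an atom in common, decide on membership; 10 non-hydrogen atoms is the largest member's size. Four bonds change among four atoms, and each of these atoms takes part in two of the changes. At the carboxyl carbon, C5-O1 breaks and C5-C6 forms, which exchanges the hydroxyl group on C5 for the propene carbon. At the alkene carbon, C6-H6 breaks, and the hydrogen H6 passes to the hydroxyl oxygen as O1-H6 forms. At the saddle point, C5, C6, H6 and O1 form a ring of four atoms. The organic product is a ketone: C5 now bears the methyl group, the carbonyl oxygen and C6, and C6 now bears C5 where H6 stood. O1 now bears the former H6 beside the hydrogen it carried in the acid, and the second product is water. Counted from the separated molecules: electronic energies, gas phase, geometries from B3LYP-D3(BJ)/def2-SVP throughout. 74.7 kcal/mol at M06-2X/def2-TZVP, 74.1 kcal/mol at ωB97M-V/def2-TZVP: this step's barrier moves by -0.6 kcal/mol between the two. Among the 72 steps of its class computed alike the median move is -0.8 kcal/mol; between -1.4 kcal/mol and -0.3 kcal/mol lie eight of ten: this step lies inside that span. The barrier at ωB97M-V/def2-TZVP of a next step computed alike is estimated by its barrier at M06-2X/def2-TZVP with the class's median added, give or take 0.6 kcal/mol: of the steps counted, eight of ten or more bear that out. With nothing added this step's barriers at M06-2X/def2-TZVP and at ωB97M-V/def2-TZVP lie 0.6 kcal/mol apart; the class's median added gives a sum of 73.9 kcal/mol, 0.2 kcal/mol away: within the allowance. This step belongs to the 72 steps counted.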